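What does this ring closure cost? I write the step down: `[C@H](c1c[c:5]c(nc1)OC[CH:9]=[CH2:2])(N1[C@@H](C(=O)N[C@@H](C1=O)C1Cc2ccccc2C1)CC(C)C)C(=O)N(C)C>>C([C@H]1N([C@@H](C(N(C)C)=O)c2c[c:5]3[C@@H:9](COc3nc2)[CH2:2])C(=O)[C@@H](C2Cc3c(C2)cccc3)NC1=O)C(C)C`. In kind, the step is a closure of a five-membered ring by an aryl radical onto an allyl group.

I read the left side. C5 is a carbon of the pyridine ring. It carries no hydrogen and it bears the radical. The neighbouring ring carbon holds the oxygen. That oxygen leads through a methylene carbon to C9. C9 is double-bonded to C2, and C2 is the methylene end of the allyl group. A side chain sits on the pyridine ring, on the carbon two atoms along from C5. It holds the dimethylamide group and a six-membered ring with two amide groups. I leave it there.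

Now the right side. C9-C5 is the new bond. Nothing breaks. C2-C9 drops to a single bond. C2 carries the radical in the product, as a methylene end on C9.

I have two questions for the saddle point. How far apart are C9 and C5? How much has C2-C9 stretched? I take the reactant as my reference: it has a C2-C9 separation of 1.32 Å at the path's start. The transition state shows C9-C5 of length 2.29 Å at the transition state, alongside C2-C9 measuring 1.34 Å at the transition state. On the product side I find C9-C5 measuring 1.52 Å in the path's last minimum, alongside C2-C9 measuring 1.48 Å at the path's end.

Back to my opening question. The origin of both energies and geometries is OrbMol v2, which is a neural network potential. On to the cost: gas-phase free energy (1 atm, 298 K, Grimme's treatment of low modes) is meant, measured from the starting minimum. The closure meets a 3.6 kcal/mol barrier. Where does the step finish? For the whole step I get a -32.8 kcal/mol reaction energy, from one end of the path to the other. The path was traced from one starting conformer. The potential mimics ωB97M-V/def2-TZVPD.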